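`C/[N+:9]([CH2-:4])=[CH:8]/[C:6](C)=O.FC(F)(F)[CH:1]=[CH2:3]>>C[N:9]1[CH2:4][CH2:3][C@H:1](C(F)(F)F)[C@H:8]1[C:6](C)=O`

`C/[N+:9]([CH2-:4])=[CH:8]/[C:6](C)=O.CO[CH:1]=[CH2:3]>>CO[C@@H:1]1[C@@H:8]([C:6](C)=O)[N:9](C)[CH2:4][CH2:3]1`

Taken from left to right as drawn, the one reaction is a 1,3-dipolar cycloaddition of an azomethine ylide to an alkene and so is the other.

One swap separates the two drawings: C1 bears a trifluoromethyl group in the trifluoromethyl member and a methoxy group in the methoxy member. Left-hand side of each: two separate molecules. One is the azomethine ylide `[CH2-:4]/[N+:9](C)=[CH:8]\[C:6](C)=O`, common to both members, with a negative formal charge on C4, a positive one on N9, a double bond from N9 to C8, and an acetyl group on C8. The other is the alkene, `[CH2:3]=[CH:1]C(F)(F)F` in the trifluoromethyl member and `[CH2:3]=[CH:1]OC` in the methoxy member, with C1 and C3 as its double-bonded carbons. Right-hand side of each: one neutral molecule with a five-membered ring. Ring order: N9, C4, C3, C1, C8. New on the right in both members: C8-C1 and C4-C3, two bonds that form. No bond breaks outright. C1-C3 drops to a single bond, the double bond at N9 becomes a single bond as well, and the formal charges on C4 and N9 are gone. The changed group sits directly on C1, an atom whose bonds change, on both sides of the drawing. The trifluoromethyl group is attached through its carbon, the methoxy group through its oxygen.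

The same structures, optimised at B3LYP-D3(BJ)/def2-SVP, are used for both kinds of energy, and the harmonic frequencies come from that level; lower means more negative or less positive, and a lower member is named only where the two differ by more than 1.0 kcal/mol; neither the level nor the medium changes: each number is a reaction energy at B3LYP-D3(BJ)/def2-SVP in the gas phase; right-hand side less left-hand side, taken between the separate, relaxed molecules of the two sides: that is either member's reaction energy; zero-point correction means adding, for each molecule, the energy that its harmonic vibrations keep at absolute zero. Taken in electronic energy, the reaction energy is -54.6 kcal/mol in the trifluoromethyl member's case and -48.1 kcal/mol in the methoxy member's; the two differ by 6.5 kcal/mol, with the trifluoromethyl member the lower. In the zero-point-corrected energy the reaction energy of the trifluoromethyl member is -49.9 kcal/mol and that of the methoxy member -44.0 kcal/mol; the trifluoromethyl member's reaction energy is the lower of the two, by 5.9 kcal/mol. The methoxy member's reaction energy less the trifluoromethyl member's equals the energy of an exchange on paper, in which the methoxy member's reaction runs forwards and the trifluoromethyl member's backwards. Between electronic energy and the zero-point-corrected energy the shifts in reaction energy are +4.7 kcal/mol for the trifluoromethyl member, +4.1 kcal/mol for the methoxy member; with its sign, the difference is +6.5 kcal/mol before and +5.9 kcal/mol after the change, 0.6 kcal/mol apart. From 354 reactions of this class 381 pairs were formed and counted: a reaction energy shifts by 5.2 kcal/mol in the median, a difference by 0.3 kcal/mol (sizes only); eight in ten differences change by 0.6 kcal/mol at most; 298 pairs can be ranked in electronic energy, and in the zero-point-corrected energy the ranking is unchanged in 289, reversed in none and lost, as too close, in 9; that count includes this pair. Looking ahead to the next pair of this class, the difference in electronic energy serves as the estimate in the zero-point-corrected energy, to within 0.6 kcal/mol eight times out of ten; the lower member stays the lower in 289 of 298 pairs that can be ranked; single reaction energies are shifted at least twice as much, 5.2 kcal/mol against 0.3 kcal/mol in the median; the 0.6 kcal/mol reflects how the differences scatter, not how accurate the harmonic treatment is. For this pair the rule is off by 0.6 kcal/mol, a miss within the 0.6 kcal/mol that covers eight pairs in ten; the trifluoromethyl member stays the lower member, in electronic energy and in the zero-point-corrected energy.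

How often such an estimate holds was counted on some computed cases of the class; for further cases it may hold less often.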